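`C[CH2:1][OH:5].Fc1cccc(C[CH:3]=[O:8])c1>>C[CH:1]=[O:5].Fc1cccc(C[CH2:3][OH:8])c1`

`C[CH2:1][OH:5].C1COC(C[CH:3]=[O:8])O1>>C[CH:1]=[O:5].C1COC(C[CH2:3][OH:8])O1`

The pair shown is made of two reactions of a single class: from left to right as drawn, an uncatalysed transfer of two hydrogens from an alcohol to a carbonyl group each time.

The 3-fluorophenyl member and the 1,3-dioxolan-2-yl member share one partner on each side: ethanol stands on the left-hand side and acetaldehyde on the right-hand side. Beside ethanol stands an aldehyde, with C3 doubly bonded to O8. Beside acetaldehyde stands the corresponding primary alcohol, in which C3 carries the former H1 and O8 carries the former H5. The right-hand side has two bonds that the left-hand side lacks, H1-C3 and H5-O8. Two bonds of ethanol are gone, H1-C1 and O5-H5. C1-O5 rises to a double bond, and C3-O8 drops to a single bond.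

One group is changed, and it belongs to the aldehyde and to the alcohol on the other side; ethanol and acetaldehyde carry no such group. In the 3-fluorophenyl member it is a six-membered aromatic ring with a fluorine meta to the point of attachment. In the 1,3-dioxolan-2-yl member it is a five-membered ring with two oxygens, joined through the carbon between them. On both sides of each reaction the group sits on the methylene carbon next to C3, two bonds from C3.

Lower means further towards the negative; at 1.0 kcal/mol or less apart, two reaction energies are too close to call; the structures of reactants and products were optimised once, at B3LYP-D3(BJ)/def2-SVP, and both levels use them; the four reaction energies are electronic energies, computed for the gas phase; both reaction energies are defined alike: the difference between the separate, relaxed molecules of the two sides, with the left-hand side subtracted.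

At B3LYP-D3(BJ)/def2-SVP the reaction energy of the 3-fluorophenyl member is -3.0 kcal/mol and that of the 1,3-dioxolan-2-yl member -4.6 kcal/mol; the difference comes to 1.6 kcal/mol, and the lower value belongs to the 1,3-dioxolan-2-yl member.

The 3-fluorophenyl member's reaction energy at B3LYP-D3(BJ)/def2-TZVP amounts to -2.3 kcal/mol, the 1,3-dioxolan-2-yl member's to -3.6 kcal/mol; the 1,3-dioxolan-2-yl member's reaction energy is the lower of the two, by 1.3 kcal/mol.

The 1,3-dioxolan-2-yl member's reaction energy less the 3-fluorophenyl member's equals the energy of an exchange on paper, in which the 1,3-dioxolan-2-yl member's reaction runs forwards and the 3-fluorophenyl member's backwards.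

The shifts from B3LYP-D3(BJ)/def2-SVP to B3LYP-D3(BJ)/def2-TZVP are +0.7 kcal/mol (the 3-fluorophenyl member) and +1.0 kcal/mol (the 1,3-dioxolan-2-yl member); that takes the difference from -1.6 kcal/mol to -1.3 kcal/mol: a change of 0.3 kcal/mol.

Within the class (249 counted pairs from 225 reactions), signs aside, the median is 1.0 kcal/mol for a reaction energy's shift and 0.4 kcal/mol for a difference's change, and 0.8 kcal/mol bounds the change in eight pairs out of ten; a lower member can be named at B3LYP-D3(BJ)/def2-SVP in 157 pairs: at B3LYP-D3(BJ)/def2-TZVP the same member is lower in 146, the other in none, and the call is too close in 11; this pair is part of that count.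

In the case of one more pair from this class, take the difference as it stands at B3LYP-D3(BJ)/def2-SVP and use that value at B3LYP-D3(BJ)/def2-TZVP: eight pairs out of ten stay within 0.8 kcal/mol; in 146 of the 157 ranked pairs the lower member stays the same; one reaction energy alone shifts by 1.0 kcal/mol in the median, at least double the 0.4 kcal/mol of a difference; agreement between the two settings is counted; the accuracy of either level is a separate matter.

In this pair the difference changes by 0.3 kcal/mol, within the rule's 0.8 kcal/mol; the 1,3-dioxolan-2-yl member stays the lower member, at B3LYP-D3(BJ)/def2-SVP and at B3LYP-D3(BJ)/def2-TZVP.

How often such an estimate holds was counted on some computed cases of the class; for further cases it may hold less often.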